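`C1CC(/[C:5]([CH3:9])=[CH:2]/[CH:7]=[O:6])C1`

A: C5 carries the methyl carbon C9 and a cyclobutyl group, and its double bond runs to C2. C2 is bonded on to C7, the aldehyde carbon, and C7 holds the carbonyl oxygen O6.

B: And the step as drawn?

A: With labels on the reacting atoms, it runs `C1CC(/[C:5]([CH3:9])=[CH:2]/[CH:7]=[O:6])C1>>C1CC([C:5](=[CH2:9])/[CH:2]=[CH:7]\[OH:6])C1`.

B: Which bonds have to change?

A: H9 stands on C9 on the left side and on O6 on the right side. H9-C9 breaks and H9-O6 forms. C9-C5 rises to a double bond, C5-C2 drops to a single bond, C2-C7 rises to a double bond and C7-O6 drops to a single bond.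

B: The chain between the two ends of the hydrogen's journey is C9, C5, C2, C7, O6. What is the step called?

A: The step drawn here, read from left to right, is a [1,5] sigmatropic shift of hydrogen from a methyl group, cis to the carbonyl group, to the oxygen of an enone or enal, giving a dienol.

B: Where do the structures come from?

A: The saddle point and the minima on both sides were optimised at B3LYP-D3(BJ)/def2-SVP. Each of the three other levels is a single point on those geometries.

B: A barrier is always a barrier at some level. How high is this one at each level, and how far does the number differ from one level to the next?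

A: Barriers are counted from the reactant at its lowest located minimum; unless something else is named they are given in electronic energy, in the gas phase, at B3LYP-D3(BJ)/def2-SVP.

B: Take the shifts before the barriers. What does B3LYP-D3(BJ)/def2-TZVP do?

A: In electronic energy in the gas phase, the change from B3LYP-D3(BJ)/def2-SVP to B3LYP-D3(BJ)/def2-TZVP//B3LYP-D3(BJ)/def2-SVP moves the barrier, counted from the reactant at its lowest located minimum, by 0.9 kcal/mol, which counts as about the same.

B: And ωB97X-D/6-311+G(d,p)?

A: In electronic energy in the gas phase, the change from B3LYP-D3(BJ)/def2-SVP to ωB97X-D/6-311+G(d,p)//B3LYP-D3(BJ)/def2-SVP raises the barrier, counted from the reactant at its lowest located minimum, by 2.9 kcal/mol.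

B: What about ωB97X-D/def2-TZVP?

A: In electronic energy in the gas phase, the change from B3LYP-D3(BJ)/def2-SVP to ωB97X-D/def2-TZVP//B3LYP-D3(BJ)/def2-SVP raises the barrier, counted from the reactant at its lowest located minimum, by 2.6 kcal/mol.

B: Now the barriers themselves, in that order.

A: On the geometries optimised at B3LYP-D3(BJ)/def2-SVP, the saddle point's and those of the minima on both sides, the barrier in electronic energy above the reactant at its lowest located minimum in the gas phase comes to 28.0 kcal/mol at B3LYP-D3(BJ)/def2-SVP, 28.9 kcal/mol at B3LYP-D3(BJ)/def2-TZVP, 30.9 kcal/mol at ωB97X-D/6-311+G(d,p) and 30.6 kcal/mol at ωB97X-D/def2-TZVP.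

B: What separates the enal from the dienol at these levels?

A: The calculation puts a reaction energy of 11.0 kcal/mol in electronic energy between the separate, relaxed molecules of the two sides at B3LYP-D3(BJ)/def2-SVP in the gas phase, and beside it stands a reaction energy of 10.1 kcal/mol in electronic energy between the separate, relaxed molecules of the two sides at B3LYP-D3(BJ)/def2-TZVP//B3LYP-D3(BJ)/def2-SVP in the gas phase. The remaining two entries are a reaction energy of 10.5 kcal/mol in electronic energy between the separate, relaxed molecules of the two sides at ωB97X-D/6-311+G(d,p)//B3LYP-D3(BJ)/def2-SVP in the gas phase and a reaction energy of 10.3 kcal/mol in electronic energy between the separate, relaxed molecules of the two sides at ωB97X-D/def2-TZVP//B3LYP-D3(BJ)/def2-SVP in the gas phase.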